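`C[C:1](F)=[CH2:4].Fc1c(F)c(F)c([C:3](=[O:6])[O:5][OH:9])c(F)c1F`

On the alkene, C1 carries a methyl group and a fluorine, while C4 is a bare methylene end. On the peracid, C3 is the carbonyl carbon, with O6 as its carbonyl oxygen, a pentafluorophenyl ring on one side and the peroxide oxygens O5 and O9 on the other, and H9 is bonded to O9. The reaction as drawn is `C[C:1](F)=[CH2:4].Fc1c(F)c(F)c([C:3](=[O:6])[O:5][OH:9])c(F)c1F>>C[C@:1]1(F)[CH2:4][O:9]1.Fc1c(F)c(F)c([C:3]([OH:6])=[O:5])c(F)c1F`. The step drawn here, read from left to right, is an epoxidation of an alkene by a peracid (the Prilezhaev reaction). Reading across the arrow, C4-O9 and C1-O9 form, H9-O6 forms, and O9-H9 and O9-O5 break. The alkene comes out as a three-membered ring holding one oxygen, and the peracid comes out as the carboxylic acid.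

From these structures alone, the forecaster reasoned that the pentafluorophenyl ring would pull density from the carbonyl group and make O9 a keener electrophile. It reasoned that the density of the alkene should lie mostly at C4, with attack of O9 leaning that way. The forecaster expected the oxygen transfer to be what costs energy. H9 was thought to stay on O9 at the saddle point and to hop to O6 only afterwards. The forecaster concluded that C4-O9 should change ahead of O9-H9. It pictured two stages through one transition state, oxygen transfer and then proton relay. The forecaster judged that a strongly exothermic step should have a central transition state. The forecaster assumed that the ring would help the barrier and that the fluorine on the alkene would hurt it only slightly, and it guessed a figure from that.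

For the calculation, the level is B3LYP-D3(BJ)/def2-SVP in the gas phase, the energies are given in electronic energy and a barrier is counted from the complex of the two partners, unless something else is named. Charges are IAO charges and bond orders are Wiberg bond orders in the IAO basis. Take O9 and its contacts with C4 and C1: 3% into the stretch of the path in which the bonds change, the electronic energy at B3LYP-D3(BJ)/def2-SVP in the gas phase stands at 9.5 kcal/mol above the complex of the two partners; C4-O9 is 2.42 Å long (bond order 0.07), C1-O9 is 2.42 Å long (0.05), H9-O6 is 1.76 Å long (0.09), O9-H9 is 0.99 Å long (0.76), O9-O5 is 1.51 Å long (0.88).

Where does the transition state lie? 36% of the stretch of the path in which the bonds change lies before the transition state. The blind forecast that the transition state would be central does not hold: the several forming and breaking bonds have made 25% of their change in bond order at the transition state, on average: by that measure (under 40% early, over 60% late) it is early; where it lies on the way, in per cent of the stretch, is another measure. The calculation gives a 24.7 kcal/mol barrier at ωB97M-V/def2-TZVP//B3LYP-D3(BJ)/def2-SVP in the gas phase, in electronic energy, above the complex of the two partners. Beside it stands a 16.8 kcal/mol barrier at B3LYP-D3(BJ)/def2-SVP in the gas phase, in electronic energy, above the complex of the two partners. The blind forecast of 16.0 kcal/mol for the barrier in electronic energy above the complex of the two partners at B3LYP-D3(BJ)/def2-SVP in the gas phase proved 0.8 kcal/mol too low, which counts as a hit.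

Do the bonds change together or one after the other? Along the path O9-O5 changes before O9-H9. Along the path H9-O6 and O9-H9 change together. O9-O5 is half changed at 38% of the stretch of the path in which the bonds change, and O9-H9 is half changed at 85% of that stretch. The blind forecast that C4-O9 would change before O9-H9 along the path holds: along the path C4-O9 changes before O9-H9. As for the shape of the path, the forecast that the path would run in two stages does not hold: the path runs in one stage.

Turn now to O5 and H9: 73% into the stretch of the path in which the bonds change, the electronic energy at B3LYP-D3(BJ)/def2-SVP in the gas phase stands at 1.1 kcal/mol above the complex of the two partners; C4-O9 is 1.67 Å long (bond order 0.76), C1-O9 is 1.80 Å long (0.56), H9-O6 is 1.52 Å long (0.26), O9-H9 is 1.10 Å long (0.59), O9-O5 is 2.17 Å long (0.10). The path goes on beyond the point at 73% of that stretch: the energy there is still 60.2 kcal/mol above the minimum at the product end of the path. The whole step carries a reaction energy of -59.1 kcal/mol at B3LYP-D3(BJ)/def2-SVP in the gas phase, in electronic energy, between the minima at the two ends of the path.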